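In `FC(F)[C:4]1=[CH:1][C@@H:6](c2ccccc2)[N:3]=[N:5][CH2:9]1>>FC(F)[C:4](/[CH:1]=[CH:6]/c1ccccc1)=[CH2:9].[N:3]#[N:5]`, a difluoromethyl group sits on C4 and a phenyl group on C6, C1 carries one hydrogen, and C9 is a methylene carbon with two. The reactant is a six-membered ring of four carbons and two nitrogens: C4 is joined to C1, C1 to C6, C6 to N3, N3 to N5, N5 to C9, and C9 back to C4. The ring holds two double bonds, one between C1 and C4 and one between N3 and N5. C6 is a stereocentre, with the phenyl group and a hydrogen as its two groups outside the ring, and the nitrogen atoms carry no groups of their own. In the reaction, C6-N3 breaks and C9-N5 breaks, the ring opens, and N3 and N5 leave as a molecule of dinitrogen, in which N5-N3 rises to a triple bond. The carbon chain left behind is an open diene. In it, C6-C1 rises to a double bond, with the phenyl group and C4 on opposite sides of it, and C6 is no longer a stereocentre. C4-C9 rises to a double bond, which makes C9 a terminal methylene, and C1-C4 drops to a single bond between the two new double bonds.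

A card (a summary in numbers, counted over reactions of one class) of this reaction's class rests on 42 reactions that we have computed ourselves; each is, as drawn, a retro-Diels-Alder loss of dinitrogen from a 3,6-dihydropyridazine to a diene; these reactions all start from a 3,6-dihydropyridazine with groups beside nitrogen and on the double bond; where a reaction has more than one path, the card counts the one that forms the new stereogenic double bond in the (E) form. A barrier counts from the minimum at the reactant end of the path; all energies are electronic, at ωB97M-V/def2-TZVP//B3LYP-D3(BJ)/def2-SVP in the gas phase. The card's barriers: median 12.5 kcal/mol; eight in ten from 9.9 kcal/mol to 16.7 kcal/mol. Tried on its own members, each left out in turn, the median of the others misses the calculated barrier by 2.3 kcal/mol on the mean; 45% of these estimates lie within two kcal/mol. The card's estimate for this reaction, made without it, comes to 12.6 kcal/mol. 10.5 kcal/mol is the barrier from this reaction's own calculation. This barrier lies inside the span in which eight of ten of the card's barriers lie. The estimate came out 2.1 kcal/mol too high, a miss about as large as the card's mean error of 2.3 kcal/mol. Of the two breaking bonds the card counts, in each reaction, the shorter and the longer; at the saddle point, the card has the shorter breaking bond (C9-N5 here) between 1.66 Å and 1.85 Å in eight of ten reactions and estimates 1.77 Å; calculated: 1.66 Å; the card has the longer breaking bond (C6-N3 here) between 1.85 Å and 1.96 Å in eight of ten reactions and estimates 1.89 Å; calculated: 1.96 Å.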